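`O=[N+]([O-])/[CH:6]=[CH:5]/[CH:3]=[CH2:7].C[C:2](C)=[CH:1]C=O`

How much does the group on C6 of the diene move the barrier of this cycloaddition, and which other quantity changes from member to member along with it?

Start with the nitro member, drawn with its atom labels: `O=[N+]([O-])/[CH:6]=[CH:5]/[CH:3]=[CH2:7].C[C:2](C)=[CH:1]C=O>>C[C:2]1(C)[C@H:6]([N+](=O)[O-])[CH:5]=[CH:3][CH2:7][C@@H:1]1C=O`. Read it from the left. The diene `[CH2:7]=[CH:3]/[CH:5]=[CH:6]/[N+](=O)[O-]` is a chain of four carbons, C7, C3, C5 and C6, drawn with double bonds at C7-C3 and C5-C6. C7 is a bare methylene end, and C6 holds the nitro group and one hydrogen. The partner `C[C:2](C)=[CH:1]C=O` is the dienophile, with its double bond at C1-C2: C1 holds a formyl group and one hydrogen, and C2 holds two methyl groups. Two bonds form, C7-C1 and C6-C2, and they close a ring of six atoms: C1, C2, C6, C5, C3, C7. The product is `C[C:2]1(C)[C@@H:1](C=O)[CH2:7][CH:3]=[CH:5][C@H:6]1[N+](=O)[O-]`. On the way there C7-C3 drops to a single bond, C5-C6 drops to a single bond, C1-C2 drops to a single bond, and C3-C5 rises to a double bond. Walking round the finished ring, C2 stands between C1 and C6. So the formyl group and the varied group end up on the two ring neighbours of the carbon with the methyl groups, and C7 remains a methylene between C1 and C3.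

Now what differs. The dienophile is the same in every member, and so is the carbon chain of the diene. Just the group on C6 changes: the fluoro member has the diene `[CH2:7]=[CH:3]/[CH:5]=[CH:6]/F`, the bromo member has `[CH2:7]=[CH:3]/[CH:5]=[CH:6]/Br`, and the chloro member has `[CH2:7]=[CH:3]/[CH:5]=[CH:6]/Cl`. Note to self: the variation sits directly on a reacting atom, the diene end that bonds to C2, and nothing remote from the new bonds is touched. C7, at the other end of the chain, has the same two hydrogens throughout.

Grouping by the drawings alone gives two sets. In the fluoro, bromo and chloro members a single halogen atom is bonded to C6, with no further atoms behind it. In the nitro member the atom on C6 is a nitrogen with a formal positive charge, and it holds two oxygens, one of them with a formal negative charge. The ring at the transition state has six atoms in each of the four, and the same carbons take up the new bonds.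

So the open questions, one at a time. How high is the barrier in each member? Do the members fall into the two drawn sets? What does the reaction energy do? How long are the two new bonds at the transition state, and how far has each come?

Energies need a convention, and this one holds for the rest of these notes: unless something else is named, barriers are counted from the separated molecules and given in electronic energy, in the gas phase, at ωB97M-V/def2-TZVP//B3LYP-D3(BJ)/def2-SVP. The four members stand in rising order of the barrier in electronic energy above the separated molecules at ωB97M-V/def2-TZVP//B3LYP-D3(BJ)/def2-SVP in the gas phase: the nitro member, 19.5 kcal/mol; the fluoro member, 20.7 kcal/mol, and the bromo member, 21.3 kcal/mol, and the chloro member, 21.3 kcal/mol, about the same. Across the series the calculation spans a range of 1.8 kcal/mol between the lowest and the highest value of the barrier in electronic energy above the separated molecules at ωB97M-V/def2-TZVP//B3LYP-D3(BJ)/def2-SVP in the gas phase in the series. A second set of barriers comes with the optimised structures themselves, and there the series spans a range of 2.8 kcal/mol between the lowest and the highest value of the barrier in electronic energy above the separated molecules at B3LYP-D3(BJ)/def2-SVP in the gas phase in the series.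

Next quantity: the reaction energy, for the whole step from the two molecules to the ring. The same members come in rising order of the reaction energy in electronic energy between the separate, relaxed molecules of the two sides at ωB97M-V/def2-TZVP//B3LYP-D3(BJ)/def2-SVP in the gas phase: the fluoro member, -43.9 kcal/mol, and the bromo member, -43.5 kcal/mol, about the same; the chloro member, -42.2 kcal/mol, and the nitro member, -42.1 kcal/mol, about the same.

Now the transition state itself, one new bond at a time. C7-C1 is the new bond between the methylene end of the diene and the carbon with the formyl group. The optimised structures stand in rising order of the length of C7-C1 at the transition state: the nitro member, 2.17 Å; the bromo member, 2.25 Å, and the chloro member, 2.26 Å, about the same; the fluoro member, 2.33 Å. C6-C2, the other new bond, joins the carbon with the varied group to the carbon with the two methyl groups. The same structures stand in rising order of the length of C6-C2 at the transition state: the fluoro member, 2.17 Å; the chloro member, 2.24 Å, and the bromo member, 2.26 Å, about the same; the nitro member, 2.35 Å.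

Lengths of two different bonds leave one thing open: what share of its whole change in bond order has each new bond made at that point? A definition for these notes: bond orders are Wiberg bond orders in the IAO basis, at B3LYP-D3(BJ)/def2-SVP. Overall, the transition state is early in all four members.

Member by member, then, beginning with nitro: C7-C1 stands at 39% of its change in bond order at the transition state of the nitro member, and C6-C2 stands at 31% of its change in bond order. Turning to the fluoro member, C7-C1 stands at 31% of its change in bond order at the transition state of the fluoro member, and C6-C2 stands at 40% of its change in bond order. For the chloro member, C7-C1 stands at 34% of its change in bond order at the transition state of the chloro member, and C6-C2 stands at 37% of its change in bond order. At the transition state of the chloro member, C6-C2 and C7-C1 are about equally far along. Last comes the bromo member, where C7-C1 stands at 34% of its change in bond order at the transition state of the bromo member, and C6-C2 stands at 36% of its change in bond order. At the transition state of the bromo member, C6-C2 and C7-C1 are about equally far along.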